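`N#CC[N:5]=[N+:4]=[N-:8].C[C:7]#[C:3]c1cccc(C(F)(F)F)c1`

Student: What has to change in these two molecules to close the ring, and how high is the barrier on the way?

Tutor: The bonds to be made are N5-C7 and N8-C3, in the reaction drawn as `N#CC[N:5]=[N+:4]=[N-:8].C[C:7]#[C:3]c1cccc(C(F)(F)F)c1>>C[c:7]1[n:5](CC#N)[n:4][n:8][c:3]1-c1cccc(C(F)(F)F)c1`. No bond has to break: every atom of both reactants stays in the drawn product, and the atoms of the multiple links C7-C3 and N4-N8 stay bonded to each other.

Now place the atoms. N5 is the azide nitrogen that carries the methylene with the cyano group. N4 is the central nitrogen, with the formal plus charge, and N8 is the terminal nitrogen, with the formal minus charge. C7 is the alkyne carbon that carries the methyl group, and C3 is the alkyne carbon that carries the benzene ring with the trifluoromethyl group. The drawn product holds a five-membered ring of three nitrogens and two carbons.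

As drawn, from left to right, this step is a 1,3-dipolar cycloaddition of an azide to an alkyne.

We need two conventions for the numbers ahead. For the energies, unless the sentence names something else, read every energy as electronic energy at B3LYP-D3(BJ)/def2-SVP in the gas phase and every barrier as measured from the complex of the two partners. For the bonds, by bond order is meant the Wiberg bond order in the IAO basis, by charge the IAO charge.

Let us follow the path from the reactant end, keeping the azide chain and the two alkyne carbons in view. Where does the transition state lie?

The transition state is reached at 28% of the stretch of the path in which the bonds change. Look there at the pair N5 and C7 and at the pair N8 and C3: in the calculation, the point at 28% of the stretch of the path in which the bonds change has an electronic energy at B3LYP-D3(BJ)/def2-SVP in the gas phase of 22.0 kcal/mol above the complex of the two partners, with 2.22 Å for N5-C7 (bond order 0.25), 2.21 Å for N8-C3 (0.28).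

How high is the barrier? The climb comes out as a barrier of 22.0 kcal/mol in electronic energy above the complex of the two partners at B3LYP-D3(BJ)/def2-SVP in the gas phase. Right beside it stands a barrier of 25.5 kcal/mol in electronic energy above the complex of the two partners at ωB97M-V/def2-TZVP//B3LYP-D3(BJ)/def2-SVP in the gas phase.

Is this transition state early or late? At the transition state the two forming bonds stand, on average, at 21% of their change in bond order; under 40% counts as early and over 60% as late, so it is early; the per cent of the stretch measures something else, the place on the way.

And how do N5-C7 and N8-C3 stand at the last point we will look at? On the computed path, the point at 97% of the stretch of the path in which the bonds change has an electronic energy at B3LYP-D3(BJ)/def2-SVP in the gas phase of 45.0 kcal/mol below the complex of the two partners, with 1.46 Å for N5-C7 (bond order 1.15), 1.43 Å for N8-C3 (1.21).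

The point at 97% of that stretch is not the path's end: its energy stands 20.9 kcal/mol above the minimum at the product end of the path. The calculation gives a reaction energy that comes to -65.9 kcal/mol in electronic energy between the minima at the two ends of the path at B3LYP-D3(BJ)/def2-SVP in the gas phase.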